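What could the forecaster see? The two reactants, the product, the list of changing bonds, and what was asked. What not? Any number from the calculation. I keep that line in mind and read the structures myself.

The aldehyde is `C[CH:9]=O`. The enol is `C[C:3](O)=[C:1](C)C`. The product is `C[C:9](=O)[C:3](C)(O)[CH:1](C)C`, one molecule. I go through the bonds. C9 carries H9 in the aldehyde. In the product the former H9 sits on C1, and C9 is bonded to C3. C1-H9 forms. C3-C9 forms. C9-H9 breaks. C3-C1 drops to a single bond. C3 bears the hydroxyl group and a methyl group. C1 bears two methyl groups. The reacting atoms C9, H9, C1 and C3 make a ring of four atoms.

Now the forecast. The forecaster reasoned that adding a sigma bond to a pi bond through a ring this small should be electronically unfavourable, and that the barrier should therefore be very high. It thought that the hydroxyl group would make C1 able to accept H9, and that an oxygen-stabilised C3 would give some relief. The forecaster judged the full substitution of both alkene carbons to be a further cost. It reasoned that the aldehyde bond to hydrogen should be relatively weak, and that this would keep the barrier from going higher. On geometry, the forecaster pictured H9 sitting between C9 and C1. It expected a long gap between C3 and C9, because the acyl fragment would have to swing over to C3. The forecaster judged H9 to be partly handed over and the carbon-carbon bond partly made, and it concluded that the transition state would be central.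

The RGD1 data set gives the saddle point and the energies: electronic energies at B3LYP-D3/TZVP in the gas phase, each side as the set optimised it, each molecule on its own. Ours, on the set's geometries, are the bond orders (Wiberg, IAO basis) and the IAO charges, at B3LYP-D3(BJ)/def2-SVP. The set assigned the saddle point to this reaction with a trained classifier, and it reports no path followed from it at a DFT level.

I begin with the hydrogen. The optimised saddle point has C1-H9 at 1.67 Å at the transition state. On that distance: the forecast of 1.45 Å for C1-H9 came out 0.22 Å too short. The bond that H9 gives up comes next, and I find C9-H9 at 1.21 Å.

Then the carbon-carbon contact. The ring shows C3-C9 at 1.69 Å. The forecast of 2.15 Å for C3-C9 came out 0.46 Å too long.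

Lengths are one view. I turn to bond orders. The bond order of C3-C9 at the transition state, 0.71, is larger than that of C1-H9, 0.22. The alkene bond inside the ring has a C3-C1 bond order of 1.04 at the transition state.

How far has each bond come? For the two forming bonds: C1-H9 stands at 23% of its change in bond order, and C3-C9 stands at 76% of its change in bond order. For the breaking one: C9-H9 stands at 28% of its change in bond order. I take the mean as well: on average the three forming and breaking bonds stand at 42% of their change in bond order. As to the look of the saddle point, the blind forecast that the transition state would be central holds: this is a central transition state.

Now the energies. I take the product side before the climb. The calculation gives a reaction energy that comes to -23.5 kcal/mol. For the way back there is a reverse barrier above the product that comes to 64.1 kcal/mol. The forward climb comes out as a barrier of 40.7 kcal/mol above the separate reactants. On this height, the blind forecast of 75.0 kcal/mol for the barrier came out 34.3 kcal/mol too high.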